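The bonds to be made and broken stand in the labelled reaction `C[C:5]#[N+:9][N-:8][C:10](c1ccccc1F)=[C:1](C)[CH3:7]>>C/[CH:5]=[N:9]/[N:8]=[C:10](/c1ccccc1F)[C:1](C)=[CH2:7]`: H7-C5 forms and H7-C7 breaks. As drawn, from left to right, this step is a [1,6] shift of hydrogen from a methyl group, cis to the dipole on the far carbon of the vinyl group, to the nitrile carbon of an N-vinyl nitrile imine, giving an azine. This shift is one of two rival steps of this nitrile imine, and this calculation does not show it to beat the other, ring closure to a 4H-pyrazole. On the left stands the nitrile imine. C5 carries a methyl group, bears no hydrogen, and is drawn with a triple bond to N9, which holds the formal positive charge. N8, bonded to N9, holds the formal negative charge. N8 is also bonded to C10, and C10 carries a fluorophenyl group and a double bond to C1. The fluorine stands on the ring carbon next to the one bonded to C10. C1 carries two methyl groups, and one of them is C7, the carbon that holds H7 and two further hydrogens. C7 has only single bonds in this molecule. On the right stands the azine, a neutral molecule with no formal charges, whose chain runs from C5 through N9 and N8 to C10. C5 carries the former H7 and its methyl group, and N9-C5 is drawn as a double bond. C10-N8 rises to a double bond, and C1-C10 drops to a single bond. C7-C1 rises to a double bond, which makes C7 a methylene end with two hydrogens. C1 carries this methylene end, its other methyl group and C10. Reaction energies are differences between the reactant and the product, each at its lowest located minimum; all energies are electronic energies in the gas phase; both levels are run on one set of geometries, from B3LYP-D3(BJ)/def2-SVP. The reaction energy of this step is -18.8 kcal/mol at B3LYP-D3(BJ)/def2-SVP, -25.6 kcal/mol at ωB97M-V/def2-TZVP; that is a shift of -6.8 kcal/mol. Over 99 counted steps of this class, the same change of level shifts the reaction energy by -7.2 kcal/mol in the median, by -8.6 kcal/mol to -5.9 kcal/mol in eight of ten; this step is among those counted and lies inside that span. For a further step of this class, take 7.2 kcal/mol off the value at B3LYP-D3(BJ)/def2-SVP, and the result estimates that step's reaction energy at ωB97M-V/def2-TZVP, give or take 1.4 kcal/mol (how far that span reaches from its median); such a margin covers the move from one level to the other and says nothing of the error left at the second. For this step the rule yields -18.8 kcal/mol less 7.2 kcal/mol, that is -26.0 kcal/mol; at ωB97M-V/def2-TZVP the calculation gives -25.6 kcal/mol; the two values lie 0.4 kcal/mol apart, inside the margin; taken over unchanged, the value at B3LYP-D3(BJ)/def2-SVP would lie 6.8 kcal/mol from the one at ωB97M-V/def2-TZVP.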